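In `C1[C@@H]2O[C@H:1]([CH3:9])[C@:2]12[CH3:3]>>C1[C@H](O[CH:1]=[CH2:9])[C:2]1=[CH2:3].[H][H]` the bond to be made is H9-H3, and the bonds to be broken are C9-H9, C1-C2 and C3-H3. The steps of one class all share one pattern of changing bonds between the same elements; in this step a hydrogen-hydrogen bond forms, a carbon-carbon bond breaks, two carbon-hydrogen bonds break and two carbon-carbon single bonds become double bonds; the members are steps that start from one molecule, taken from two public data sets and computed anew. The sorting looks at the changing bonds and at which of them share an atom, at nothing beyond in the molecule; the members hold up to 8 non-hydrogen atoms.

The reactant `[CH3:9][C@H:1]1O[C@H]2C[C@:2]21[CH3:3]` is a bicyclic ether of five ring atoms: a three-membered carbon ring and a four-membered ring holding the oxygen share one carbon-carbon bond, and C2 stands at that shared bond. C1 lies in the four-membered ring between the oxygen and C2, and it bears one hydrogen and the methyl carbon C9, which carries H9. C2 bears the other methyl carbon, C3, which carries H3. C1-C2 is a bond of the four-membered ring, and it joins the two carbons that bear the methyl groups. H9 and H3 leave as molecular hydrogen, `[H][H]`. At the saddle point the reacting atoms H9, H3, C3, C2, C1 and C9 form a ring of six atoms. C9-C1 rises to a double bond, and C2-C3 rises to a double bond. In `[CH2:9]=[CH:1]O[C@H]1C[C:2]1=[CH2:3]` C1 is the oxygen-bound carbon of a vinyl group, and C2, a member of the three-membered ring, bears C3 as an exocyclic methylene.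

B3LYP-D3(BJ)/def2-SVP, gas phase, for energies, geometries and harmonic frequencies alike; in this class one molecule passes through the saddle point, and both barriers count from the minimum at the reactant end of the path. Vibrations keep half a quantum each even at absolute zero: the zero-point energy; its change on the way to the saddle point goes into the barrier. The electronic barrier of this step, 94.6 kcal/mol, becomes 88.2 kcal/mol with zero-point energy: the correction amounts to -6.4 kcal/mol. Over 32 counted steps of the class: a median correction of -7.0 kcal/mol, -7.8 kcal/mol to -5.8 kcal/mol for four in five; this step's correction lies inside that range. With 7.0 kcal/mol taken off, the electronic barrier met the barrier with zero-point energy within 1.2 kcal/mol in at least four of five counted steps; the same serves for a further step of the class. 94.6 kcal/mol less 7.0 kcal/mol leaves 87.6 kcal/mol; computed: 88.2 kcal/mol; the gap, 0.6 kcal/mol, lies inside the margin.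

How often such an estimate holds was counted on some computed cases of the class; for further cases it may hold less often.

For steps of this kind the more reliable ωB97M-V/def2-TZVP puts the electronic barrier about 8 kcal/mol higher than B3LYP-D3(BJ)/def2-SVP does, which would make it about 103 kcal/mol for this step.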